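Looking at `[H]/N=[C:2](\C[NH:7][CH:5]=O)[NH2:9]` on the board, the forecaster thought at once of a formyl transfer tied to a ring closure. Let us retrace that before we look at anything computed. What the drawing asks for is plain enough. N7 carries the formyl carbon C5 and sits one methylene away from the amidine carbon C2, and C2 carries the amino nitrogen N9. The products are `[H]/N=[C:2]1\C[NH:7]1`, a three-membered ring with an exocyclic imine, and `O=[CH:5][NH2:9]`. In the list of changes, N7-C2 forms and N9-C5 forms. On the other side, C2-N9 breaks and N7-C5 breaks. The reacting atoms N7, C2, N9 and C5 make up a ring of four atoms at the transition state.

The forecaster reasoned that a four-centre arrangement of this sort should be costly, with poor overlap forced on all the partial bonds. It reasoned that the amide delocalisation at N7 would have to be given up as N7-C5 stretches, and that the amidine delocalisation over N9 and C2 would go the same way. The forecaster expected the small ring to make the step energetically unfavourable, and it thought that the formamide set free could not pay for that. From this the forecaster concluded that the transition state should be late. A late saddle point, it reasoned, should have the new N7-C2 contact already close to a single bond. The forecaster pictured the formyl group as handed over and not released, so it expected N7-C5 to be stretched yet still partly bound. For the barrier the forecaster expected a very high value.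

Now we go through the computed saddle point, bond by bond, beginning with the ring closure. The optimised structure has N7-C2 at 1.65 Å at the transition state, and the forecast of 1.68 Å for N7-C2 is 0.03 Å longer than the calculated value and counts as a hit. Next we turn to the bond that lets the formyl group go. In the reactant minimum we find N7-C5 at 1.37 Å at the reactant end of the path. At the saddle point the same pair of atoms shows N7-C5 at 2.17 Å at the transition state. On this distance, the forecast of 1.80 Å for N7-C5 is 0.37 Å shorter than the calculated value. The other two sides of the four-membered array complete the geometry, with N9-C5 at 1.51 Å and C2-N9 at 1.60 Å.

Distances alone do not tell us how far each bond has come, and for that we need a second measure. A word on definitions: by bond order is meant the Wiberg bond order in the IAO basis, by charge the IAO charge, at B3LYP-D3(BJ)/def2-SVP. On the formyl carbon, N7-C5 has made 81% of its change in bond order at the transition state, and N9-C5 has made 64% of its change in bond order. On the amidine carbon, N7-C2 has made 54% of its change in bond order, and C2-N9 has made 40% of its change in bond order. Over the whole set, the four forming and breaking bonds have made 59% of their change in bond order on average. As to where that puts the saddle point along the path, the blind forecast that the transition state would be late does not hold: the saddle point is central.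

What remains is the height of the climb. Our convention for energies is this: barriers are counted from the minimum at the reactant end of the path; unless something else is named they are given in electronic energy, in the gas phase, at M06-2X/def2-TZVP//B3LYP-D3(BJ)/def2-SVP. The two ends of the path are separated by a reaction energy in electronic energy between the minima at the two ends of the path at M06-2X/def2-TZVP//B3LYP-D3(BJ)/def2-SVP in the gas phase that comes to 33.8 kcal/mol. For the climb itself the calculation gives a 94.0 kcal/mol barrier in electronic energy above the minimum at the reactant end of the path at M06-2X/def2-TZVP//B3LYP-D3(BJ)/def2-SVP in the gas phase. The blind forecast of 58.0 kcal/mol for the barrier in electronic energy above the minimum at the reactant end of the path at M06-2X/def2-TZVP//B3LYP-D3(BJ)/def2-SVP in the gas phase lies 36.0 kcal/mol under the calculated value.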